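Look at the reactant with me: `[H]/[N:6]=[N:1]/[C:8](=C)[CH2:9]C`. What sits around the reacting atoms? C8 is a vinylic carbon. It carries a terminal methylene group through a double bond, the ethyl group through its methylene carbon C9, and the diazene nitrogen N1. N1 is doubly bonded to N6, and N6 bears a hydrogen. Now the product, `[H]/[N:6]=[N+:1](/[C-:8]=C)[CH2:9]C`. The ethyl group stands on nitrogen there, N1 is drawn with a positive charge and C8 with a negative one. So two bonds change as drawn: C9-C8 breaks and C9-N1 forms. C9, C8 and N1 make up a ring of three atoms at the transition state.

What would you expect from the structures alone? The forecaster mistakenly reasoned that the negative charge on C8 and the positive charge on N1 would find nothing in the molecule to spread them, overlooking the resonance form that puts the negative charge on N6. It therefore expected a product lying high above the reactant, and it expected a late transition state on that ground. The forecaster argued that N1 brings its own lone pair to the place where C9 should arrive, so that the three-atom array would hold four electrons. To the forecaster, this count and the charge growing on C8 should make the barrier very high. The forecaster thought that N1 would repel the incoming carbon until the charge on C8 had developed, so the breaking should run ahead of the forming. It pictured a single saddle point, and the path should then run in one stage.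

Now walk along the path. Two conventions come before any number: energies are given in electronic energy at B3LYP-D3(BJ)/def2-SVP in the gas phase, unless something else is named, and a barrier is counted from the minimum at the reactant end of the path, and by bond order is meant the Wiberg bond order in the IAO basis.

Where do the two bonds of C9 stand on the way up? The calculation gives a point on the climb: at 24% of the stretch of the path in which the bonds change the electronic energy at B3LYP-D3(BJ)/def2-SVP in the gas phase is 61.6 kcal/mol above the minimum at the reactant end of the path, with C9-N1 at 2.21 Å (bond order 0.08), C9-C8 at 1.96 Å (0.73). Keep your eye on both distances from C9 as you go on.

How high is the top? The calculation gives a barrier of 83.0 kcal/mol in electronic energy above the minimum at the reactant end of the path at B3LYP-D3(BJ)/def2-SVP in the gas phase. Beside it stands a barrier of 90.2 kcal/mol in electronic energy above the minimum at the reactant end of the path at ωB97M-V/def2-TZVP//B3LYP-D3(BJ)/def2-SVP in the gas phase. On the height: the blind forecast of 58.0 kcal/mol for the barrier in electronic energy above the minimum at the reactant end of the path at B3LYP-D3(BJ)/def2-SVP in the gas phase came out 25.0 kcal/mol too low.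

Where along the bond changes does that top lie? In the calculation the transition state comes at 53% of the stretch of the path in which the bonds change. On its position: the blind forecast that the transition state would be late does not hold: judged by how far the bond changes have come, the transition state is central.

Do the two bonds change at one pace? The calculation finds that C9-C8 reaches half of its change at 41% of the stretch of the path in which the bonds change, whereas C9-N1 reaches half of its change at 63% of that stretch. On the sequence: the blind forecast that C9-C8 would change before C9-N1 along the path holds: along the path C9-N1 lags behind C9-C8.

Now look at the far side of the saddle, where the ethyl group is settling on nitrogen. By the calculation, at 97% of the stretch of the path in which the bonds change the electronic energy at B3LYP-D3(BJ)/def2-SVP in the gas phase is 59.0 kcal/mol above the minimum at the reactant end of the path, with C9-N1 at 1.64 Å (bond order 0.82), C9-C8 at 2.33 Å (0.02).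

And how many stages does the whole path have? On that question: the blind forecast that the path would run in one stage holds: the path has a single stage.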